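`C[BH-:9](C)[N+:8](C(F)F)=[C:4](C)C>>C[B:9](C)[N:8](C(F)F)[CH:4](C)C`

`CC(=O)OC[N+:8]([BH-:9](C)C)=[C:4](C)C>>CC(=O)OC[N:8]([B:9](C)C)[CH:4](C)C`

As drawn, from left to right, either reaction is a hydride shift from boron to carbon in the Lewis adduct of a borane and an imine.

The single change between the two structures is the group on N8. The difluoromethyl member carries a difluoromethyl group there, a carbon with two fluorines and one hydrogen; the acetoxymethyl member carries an acetoxymethyl group, a methylene carbon joined to the oxygen of an acetate ester. The rest of the two structures is identical. Each reactant is one neutral molecule with two formal charges: B9 is negative and bears two methyl groups and H9, and N8 is positive, joined to B9 by a single bond and to C4 by a double bond. C4 carries two methyl groups. In both reactions H9-C4 forms and B9-H9 breaks, while C4-N8 drops to a single bond. B9 and N8 stay joined by a bond drawn single on both sides. The varied group stands next to the reacting atoms: N8 is bonded directly to C4 and to B9, the two atoms between which H9 shifts. Each product carries no formal charge: B9 is three-coordinate, with two methyl groups and N8, and N8 is a neutral nitrogen bearing B9, the varied group and an isopropyl group built on C4, which now holds the former H9.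

A gap is called only where it is larger than 1.0 kcal/mol; the two barriers have the same kind of zero: the reactant at its lowest located minimum; the numbers compared are electronic energies at B3LYP-D3(BJ)/def2-SVP; one set of geometries, from the gas phase, serves both media. In the gas phase the barrier is 20.7 kcal/mol for the difluoromethyl member and 22.7 kcal/mol for the acetoxymethyl member: the two lie 2.0 kcal/mol apart, and the difluoromethyl member has the lower barrier. In a conductor-like polarizable continuum model of acetonitrile one finds a barrier of 22.1 kcal/mol for the difluoromethyl member and of 25.4 kcal/mol for the acetoxymethyl member; the gap is 3.3 kcal/mol, and the lower barrier is the difluoromethyl member's. The barriers move by +1.4 kcal/mol for the difluoromethyl member and by +2.7 kcal/mol for the acetoxymethyl member between the gas phase and the conductor-like model of acetonitrile; the gap between the two, counted as the acetoxymethyl member's barrier less the difluoromethyl member's, changes from +2.0 kcal/mol to +3.3 kcal/mol, by 1.3 kcal/mol. With 115 pairs of 80 reactions of this class counted, the median size of a barrier's move is 2.7 kcal/mol, that of a gap's move 0.5 kcal/mol; 1.0 kcal/mol or less is the move of eight gaps in ten; where the gap is called in the gas phase, in 75 pairs, the order holds in the conductor-like model of acetonitrile in 65, turns in none and is too close to call in 10; this pair is one of those counted. Should a further pair of this class come up, the gap in the gas phase carries over to the conductor-like model of acetonitrile as it is, within 1.0 kcal/mol in eight cases of ten; a barrier by itself moves by 2.7 kcal/mol in the median, at least twice as far as a gap (0.5 kcal/mol); these numbers are on the change of medium alone, not on how true the continuum model is. The gap of this pair moves by 1.3 kcal/mol, which lies beyond the 1.0 kcal/mol that covers eight cases of ten; and the order stands: the lower barrier is the difluoromethyl member's in the gas phase and in the conductor-like model of acetonitrile.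

How often such an estimate holds was counted on some computed cases of the class; for further cases it may hold less often.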